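`N#C[c:8]1[cH:2][cH:4]o[cH:5]1.N#C[CH:9]=[CH2:6]`

The bonds change in a ring of six atoms at the transition state: C4, C2, C8 and C5 of the furan `N#Cc1ccoc1`, and C6 and C9 of the alkene `C=CC#N`. With labels the step is `N#C[c:8]1[cH:2][cH:4]o[cH:5]1.N#C[CH:9]=[CH2:6]>>N#C[C:8]1=[CH:2][C@@H:4]2O[C@H:5]1[CH2:6][C@@H:9]2C#N`. Two bonds form. C4-C9 forms between a furan carbon next to the oxygen and the alkene carbon that bears the cyano group. C5-C6 forms between the other carbon next to the oxygen and the methylene end. Inside the furan, C2-C8 rises to a double bond, while C4-C2 drops to a single bond and C8-C5 drops to a single bond. In the alkene, C9-C6 drops to a single bond. The product `N#C[C:8]1=[CH:2][C@@H:4]2O[C@H:5]1[CH2:6][C@@H:9]2C#N` keeps the furan oxygen as a bridge between C4 and C5, and the approach is endo.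

So much can be read from the drawings. How high is the climb to this saddle point? And does one number say it, or does the answer depend on where the counting starts and on the method used for the energy?

A convention comes before any figure: barriers are counted from the separated molecules; unless something else is named they are given in electronic energy, in the gas phase, at ωB97M-V/def2-TZVP//B3LYP-D3(BJ)/def2-SVP. For the two molecules brought in from apart, the calculation finds a 20.3 kcal/mol barrier in electronic energy above the separated molecules at ωB97M-V/def2-TZVP//B3LYP-D3(BJ)/def2-SVP in the gas phase.

What if the count starts elsewhere? The two partners can settle into a complex on the way to the saddle point, and that complex is a starting point of its own. From there the same saddle point shows a 24.0 kcal/mol barrier in electronic energy above the complex of the two partners at ωB97M-V/def2-TZVP//B3LYP-D3(BJ)/def2-SVP in the gas phase. At the method that supplied the geometries, counted from the complex of the two partners the barrier in electronic energy at B3LYP-D3(BJ)/def2-SVP in the gas phase is 4.9 kcal/mol higher than counted from the separated molecules. Keep basis-set superposition in mind: with a double-zeta basis, partners that sit close use each other's basis functions, so the complex and the saddle point both come out a few kcal/mol too low relative to the separated molecules.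

What do other methods make of the same geometries? Set side by side, the barrier in electronic energy above the separated molecules in the gas phase, always with the saddle point and the minima on both sides as optimised at B3LYP-D3(BJ)/def2-SVP, comes to 15.6 kcal/mol at B3LYP-D3(BJ)/def2-SVP, 20.0 kcal/mol at M06-2X/def2-TZVP, 19.6 kcal/mol at ωB97X-D/6-311+G(d,p), 18.3 kcal/mol at ωB97X-D/def2-SVP and 20.3 kcal/mol at ωB97M-V/def2-TZVP. Each of them can also be held against the geometry's own method. For one of them, in electronic energy in the gas phase, the change from B3LYP-D3(BJ)/def2-SVP to M06-2X/def2-TZVP//B3LYP-D3(BJ)/def2-SVP raises the barrier, counted from the separated molecules, by 4.4 kcal/mol. For another, in electronic energy in the gas phase, the change from B3LYP-D3(BJ)/def2-SVP to ωB97X-D/6-311+G(d,p)//B3LYP-D3(BJ)/def2-SVP raises the barrier, counted from the separated molecules, by 4.0 kcal/mol. Finally, in electronic energy in the gas phase, the change from B3LYP-D3(BJ)/def2-SVP to ωB97X-D/def2-SVP//B3LYP-D3(BJ)/def2-SVP raises the barrier, counted from the separated molecules, by 2.8 kcal/mol.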